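The ring of four reacting atoms at the saddle point of `C[CH3:2].O=[C:8](O)[OH:4]>>C[CH2:2][C:8](=O)O.[OH2:4]` runs C2, H2, O4, C8. A carbon-carbon bond forms, a hydrogen-oxygen bond forms, a carbon-hydrogen bond breaks and a carbon-oxygen bond breaks: this step and the other members of its class, steps that start from two molecules, taken from a public data set and computed anew, share this pattern of bonds. For the class it counts which bonds change and which of them share an atom, nothing else in the molecules; no member has more than 10 non-hydrogen atoms.

One reactant is ethane, `C[CH3:2]`: two carbons joined by a single bond, each carrying three hydrogens. C2 is one of those carbons and H2 is one of its hydrogens. Beside H2, C2 carries two further hydrogens and the methyl carbon. The other reactant is carbonic acid, `O=[C:8](O)[OH:4]`. C8 is its one carbon, with a double bond to one oxygen and single bonds to two hydroxyl oxygens. O4 is one of those hydroxyl oxygens, and it carries one hydrogen of its own. On the ethane side, C2-H2 breaks. On the acid side, C8-O4 breaks. H2-O4 forms, and C2-C8 forms as the new carbon-carbon bond. The products are propanoic acid, `C[CH2:2][C:8](=O)O`, in which C8 now bears an ethyl group through C2 where O4 stood, and water, `[OH2:4]`, in which O4 now bears two hydrogens, one of them the former H2.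

The two barriers are taken from the separated molecules; one level serves throughout, B3LYP-D3(BJ)/def2-SVP in the gas phase, for geometries and harmonic frequencies too; in this class two molecules meet at the saddle point. A barrier with zero-point energy is the electronic barrier plus the change in the energy that vibrations retain at absolute zero. This step's barrier goes from 81.0 kcal/mol in electronic energy to 77.7 kcal/mol with zero-point energy: by -3.3 kcal/mol. 71 steps counted for the class: a median correction of -3.0 kcal/mol, four in five between -4.0 kcal/mol and -2.1 kcal/mol; this step's correction lies inside that range. With only the electronic barrier of a further step in hand: take off 3.0 kcal/mol, keep 1.0 kcal/mol as margin; at least four of five counted steps lay inside. Applied here the rule yields 78.0 kcal/mol, the calculation 77.7 kcal/mol; that leaves 0.3 kcal/mol, which is inside the margin.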